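`CC[C:9]1=[CH:8][CH2:2][O:1][S@:5](=O)[CH2:3]1`

Notes to self, starting from the drawing. The ring holds six atoms: O1, S5, C3, C9, C8 and C2. An ethyl group sits on C9, which is doubly bonded to C8. C2 is a methylene between C8 and O1, and C3 is a methylene between C9 and S5. S5 also carries one oxygen outside the ring. The step as drawn:

`CC[C:9]1=[CH:8][CH2:2][O:1][S@:5](=O)[CH2:3]1>>CC[C:9]([CH:8]=[CH2:2])=[CH2:3].O=[S:5]=[O:1]`

The step drawn here, read from left to right, is a retro-hetero-Diels-Alder loss of sulfur dioxide from a sultine to a diene.

Reading the two sides: C3-S5 and C2-O1 break. C3-C9 and C8-C2 each rise to a double bond, and C9-C8 drops to a single bond. O1-S5 rises to a double bond. The transition state is endo, with the reacting atoms in a ring of six.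

What would one guess from this alone? The forecaster judged that the ring opening would be easy. The forecaster reasoned that the long, weak bonds at sulfur would make the ring a high-energy isomer. The forecaster thought the ethyl group on C9 would ease the barrier slightly by stabilizing the growing conjugated system. For the overall energy, the forecaster argued that the two broken sigma bonds would be nearly repaid by the new pi bonds of the diene and of sulfur dioxide. It concluded that the fragmentation should be somewhat downhill on electronic energy alone.

Now an energy is needed. Unless something else is named, an energy here is an electronic energy at ωB97M-V/def2-TZVP on geometries from B3LYP-D3(BJ)/def2-SVP in the gas phase, and a barrier is counted from the reactant at its lowest located minimum. For the saddle point itself, the calculation gives a barrier of 23.6 kcal/mol in electronic energy above the reactant at its lowest located minimum at ωB97M-V/def2-TZVP//B3LYP-D3(BJ)/def2-SVP in the gas phase. The blind forecast of 23.0 kcal/mol for the barrier in electronic energy above the reactant at its lowest located minimum at ωB97M-V/def2-TZVP//B3LYP-D3(BJ)/def2-SVP in the gas phase was 0.6 kcal/mol too low, which counts as a hit.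

Next, the other kinds of energy for the same saddle point. With zero-point energy included, the climb stands at a barrier of 21.8 kcal/mol in electronic energy with zero-point energy above the reactant at its lowest located minimum at ωB97M-V/def2-TZVP//B3LYP-D3(BJ)/def2-SVP in the gas phase. Enthalpy brings a barrier of 21.9 kcal/mol in enthalpy above the reactant at its lowest located minimum at ωB97M-V/def2-TZVP//B3LYP-D3(BJ)/def2-SVP in the gas phase. For free energy, the shift on the geometry method comes first: going from electronic energy to free energy (harmonic, 1 atm) at B3LYP-D3(BJ)/def2-SVP in the gas phase lowers the barrier, counted from the reactant at its lowest located minimum, by 2.0 kcal/mol. The harmonic treatment at a pressure standard state gives a barrier of 21.6 kcal/mol in free energy (harmonic, 1 atm) above the reactant at its lowest located minimum at ωB97M-V/def2-TZVP//B3LYP-D3(BJ)/def2-SVP in the gas phase.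

A standard state is the reference concentration at which a free energy is quoted: a fixed pressure for a gas, a fixed molarity for a dissolved species.

The molar standard state gives a barrier of 21.6 kcal/mol in free energy (harmonic, 1 M) above the reactant at its lowest located minimum at ωB97M-V/def2-TZVP//B3LYP-D3(BJ)/def2-SVP in the gas phase. The Grimme treatment of low modes then gives a barrier of 21.6 kcal/mol in free energy (low modes after Grimme, 1 atm) above the reactant at its lowest located minimum at ωB97M-V/def2-TZVP//B3LYP-D3(BJ)/def2-SVP in the gas phase, and its molar counterpart is a barrier of 21.6 kcal/mol in free energy (low modes after Grimme, 1 M) above the reactant at its lowest located minimum at ωB97M-V/def2-TZVP//B3LYP-D3(BJ)/def2-SVP in the gas phase.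

Last, where the step leads. The path ends with a reaction energy in electronic energy between the minima at the two ends of the path at ωB97M-V/def2-TZVP//B3LYP-D3(BJ)/def2-SVP in the gas phase that comes to 6.4 kcal/mol. The geometry method has a reaction energy in electronic energy between the minima at the two ends of the path at B3LYP-D3(BJ)/def2-SVP in the gas phase that comes to 7.8 kcal/mol. The separate molecules show a reaction energy in electronic energy between the separate, relaxed molecules of the two sides at ωB97M-V/def2-TZVP//B3LYP-D3(BJ)/def2-SVP in the gas phase that comes to 9.8 kcal/mol. The blind forecast of -8.0 kcal/mol for the reaction energy in electronic energy between the separate, relaxed molecules of the two sides at ωB97M-V/def2-TZVP//B3LYP-D3(BJ)/def2-SVP in the gas phase was 17.8 kcal/mol too low.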